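Which bonds have to be made and broken in `CS[C:8]1=[CH:10][C@@H:6]2[C:2](=O)[O:9][C@H:7]1[CH:3]=[C:11]2c1ccccc1>>O=[C:2]=[O:9].CS[c:8]1[cH:7][cH:3][c:11](-c2ccccc2)[cH:6][cH:10]1`?

The step drawn here, read from left to right, is a retro-Diels-Alder loss of carbon dioxide from the bicyclic adduct of a 2-pyrone and an alkyne.

Two bonds break, C6-C2 and C7-O9. These are the two links that tie the lactone unit to the rest of the reactant.

What is the reactant? It is a bicyclic molecule with two bridgehead carbons, C6 and C7, each bearing one hydrogen. Three bridges of two atoms run between them. C2 and O9 make up the lactone bridge, with C2 as the carbonyl carbon. C10 and C8 are joined by a double bond, and so are C11 and C3. Any two bridges close a six-membered ring with the bridgeheads.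

What sits on the carbon bridges? C8, bonded to C7, bears a methylthio group, and C10, bonded to C6, bears a hydrogen. C11, bonded to C6, bears a phenyl group, and C3, bonded to C7, bears a hydrogen.

What is new in the products? C2, O9 and the carbonyl oxygen make up carbon dioxide, in which O9-C2 rises to a double bond. C6, C10, C8, C7, C3 and C11 make up a new benzene ring. In it, C6-C11, C6-C10, C3-C7 and C7-C8 gain double-bond character, while C10-C8 and C11-C3 lose double-bond character. C6 and C7 each bear one hydrogen in this ring, and the methylthio group on C8 stands opposite the phenyl group on C11.

Barriers from the reactant at its lowest located minimum, in electronic energy, in the gas phase, on geometries optimised at B3LYP-D3(BJ)/def2-SVP.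

Between B3LYP-D3(BJ)/def2-SVP and B3LYP-D3(BJ)/def2-TZVP this step's barrier moves by -1.5 kcal/mol: from 14.6 kcal/mol to 13.1 kcal/mol.

The 357 steps of its class computed alike show -1.6 kcal/mol in the median for that change, eight of ten between -2.0 kcal/mol and -1.3 kcal/mol: this step lies inside that span.

For a next step of this class computed alike, add the class's median to its barrier at B3LYP-D3(BJ)/def2-SVP and allow 0.4 kcal/mol either way for the barrier at B3LYP-D3(BJ)/def2-TZVP: the sum lay that near in eight of ten or more of the steps counted.

If nothing is added, this step's barrier at B3LYP-D3(BJ)/def2-SVP is 1.5 kcal/mol off the one at B3LYP-D3(BJ)/def2-TZVP; the sum with the median, 13.0 kcal/mol, is 0.1 kcal/mol off, within the allowance.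

The 357 steps counted include this step.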